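Begin at the reactant end of the path, before any bond has started to change. The step as drawn is `CS[C@]1(C)C[C@@H:3]2[CH:7]=[N:8][C@H:1]1[N:9]=[N:5]2>>CS[C@]1(C)C[CH:3]=[CH:7][N:8]=[CH:1]1.[N:5]#[N:9]`. The step drawn here, read from left to right, is a retro-Diels-Alder loss of dinitrogen from the bicyclic adduct of an azine and an alkene.

On the left stands one molecule, `CS[C@]1(C)C[C@@H:3]2[CH:7]=[N:8][C@H:1]1[N:9]=[N:5]2`, a cage with C1 and C3 as its two bridgehead carbons, each carrying one hydrogen. Three bridges of two atoms each run between these carbons, and each pair of bridges closes a ring of six atoms. One bridge is N9 and N5, joined by a double bond, with N9 attached to C1 and N5 attached to C3. Another is N8 and C7, also joined by a double bond, with N8 attached to C1 and C7 attached to C3; C7 carries one hydrogen. The third bridge is all carbon: a quaternary carbon attached to C1 and a methylene group attached to C3. The quaternary carbon bears a methyl group and a methylthio group. Neither substituent sits directly on a bridgehead. C1 has two nitrogens and the quaternary carbon as neighbours, while C3 has N5, C7 and the methylene group.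

Two bonds break in this step, C3-N5 and N9-C1, and no new link between atoms appears. Each is a single bond from a bridgehead carbon to a nitrogen of the same bridge. N5 and N9 leave as dinitrogen, `N#N`, and the double bond between them ends as a triple bond. The other atoms stay in one ring of six: C1, N8, C7, C3, the methylene carbon and the quaternary carbon. That ring is `CS[C@@]1(C)[CH:1]=[N:8][CH:7]=[CH:3]C1`. Within it the double bonds shift. C3-C7 rises to a double bond, C1-N8 rises to a double bond, and N8-C7 drops to a single bond. The methyl and methylthio groups stay on their carbon. On the left, C1 and C3 are drawn with a defined configuration. On the right, each is a doubly bonded carbon with its one hydrogen, and the quaternary carbon is the one stereocentre left. How far have the two breaking bonds come when the path crosses its saddle point?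

Energies are electronic, at B3LYP-D3(BJ)/def2-SVP in the gas phase, counted from the minimum at the reactant end of the path; how far a bond has come means the share made of its change in Wiberg bond order between the path's two ends. This step's barrier is 6.1 kcal/mol and its reaction energy -37.3 kcal/mol. The saddle point has C3-N5 at 1.82 Å (bond order 0.59) and N9-C1 at 1.79 Å (bond order 0.60). 36%: so far, on the mean, the two breaking bonds have come at the saddle point; over 376 steps of the class, computed alike, the median is 39%, and the middle eight tenths run from 36% to 42%: this step lies at the lower edge of that span, within a point of its end. Cut in two at their median reaction energy, -35.3 kcal/mol, these steps stand so: the more downhill half has its saddle points at a median of 38%, the other half at 39%: within a point of each other: in this class the two halves do not part; this step is of the more downhill half. Its class beside two others computed alike, in the order of their median reaction energies; each gives that median and the median of how far the bonds have come at the saddle points: this step's class, 376 steps: -35.3 kcal/mol, 39%; a cycloreversion of a primary ozonide to a carbonyl oxide and a carbonyl compound, 32 steps: -10.1 kcal/mol, 54%; a ring opening of an aziridine to an azomethine ylide, 51 steps: -1.2 kcal/mol, 58%. On a next step of this step's class allow for 3 points to either side of the class's median: eight of ten or more of its steps lie within that. At the more reliable ωB97M-V/def2-TZVP the median reaction energy for the ring opening of an aziridine to an azomethine ylide would be about +7 kcal/mol in place of -1.2 kcal/mol, so over half of the steps counted for it are uphill, not downhill.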